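Let us put the step on the board and read it from left to right: `N#Cc1ccc([N:5]=[N+:6]=[N-:3])cc1.N#C[C:4](C#N)=[CH2:2]>>N#Cc1ccc([N:5]2[N:6]=[N:3][CH2:2][C:4]2(C#N)C#N)cc1`.

The forecaster thought at once of the two cyano groups on C4 and reasoned that they should make the alkene strongly electron-poor. The step drawn here, read from left to right, is a 1,3-dipolar cycloaddition of an azide to an alkene. Partner A is `N#Cc1ccc([N:5]=[N+:6]=[N-:3])cc1`, which bears N3, N5 and N6, and partner B is `[CH2:2]=[C:4](C#N)C#N`, which bears C2 and C4.

Now we read off the drawing. N5 carries the aryl ring with its para cyano group, N3 is the terminal nitrogen of the azide, and N6 stands between them. C4 carries both cyano groups, while C2 is the bare methylene end of the double bond. Two bonds form, N5-C4 and N3-C2, and a five-membered ring closes in the product. N5-N6 drops to a single bond, and so does C4-C2.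

The forecaster expected the filled orbital of partner A to work on the empty orbital of partner B. It reasoned that the largest lobe of that empty orbital should sit on C2. It reasoned too, mistakenly, that N3 should be the more nucleophilic end of partner A, though in an azide that end is the substituted nitrogen, here N5. The forecaster concluded that N3-C2 should lead. It argued that N5-C4 should lag because C4 would hold the negative charge building during the attack of N3 on C2. That charge should give the step a partly zwitterionic character and a quite lopsided transition state. The forecaster judged that the para cyano group on the aryl ring should temper partner A only slightly. It reasoned that the barrier should begin with an intrinsic electronic part and that lost translational and rotational freedom should add to it. The forecaster assumed that the reaction would be strongly exergonic and that C2 would be a soft, highly electrophilic carbon. It concluded that the transition state should come early on the path. It expected N5-C4 to stay noticeably longer than N3-C2 at that point. It pictured both partners still largely in their reactant geometry.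

Now we turn to the calculation and stay at the saddle point. The optimised structure has N3-C2 measuring 1.88 Å at the transition state. The forecast of 2.05 Å for N3-C2 came out 0.17 Å too long. Across the ring of five reacting atoms we read N5-C4 measuring 2.31 Å. The forecast of 2.45 Å for N5-C4 came out 0.14 Å too long, which counts as a hit.

Lengths are one measure, and bond orders give us another. By bond order is meant the Wiberg bond order in the IAO basis, by charge the IAO charge, at B3LYP-D3(BJ)/def2-SVP. At the saddle point we have an N3-C2 bond order of 0.52 at the transition state and an N5-C4 bond order of 0.23. The bonds inside the two partners show an N5-N6 bond order of 1.43, a C4-C2 bond order of 1.34 and an N6-N3 bond order of 2.03. How far along the path does that place the saddle point? N3-C2 has made 51% of its change in bond order, and N5-C4 has made 24% of its change in bond order. The two forming bonds have made 38% of their change in bond order on average. The blind forecast that the transition state would be early holds: the transition state is early.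

With the geometry on the board, we can ask what the saddle point costs. The setting, unless another is named: free energy (low modes after Grimme, 1 atm), ωB97M-V/def2-TZVP//B3LYP-D3(BJ)/def2-SVP, the gas phase, with a barrier measured from the separated molecules. We split the climb into a price for deforming each partner and the interaction between the two deformed partners. The electronic distortion energy of partner B at B3LYP-D3(BJ)/def2-SVP in the gas phase, 9.6 kcal/mol, is smaller than that of partner A, 22.7 kcal/mol. The 22.7 kcal/mol of electronic energy to distort partner A, the 9.6 kcal/mol of electronic energy to distort partner B and the electronic interaction energy of -20.1 kcal/mol between them add up to the barrier of 12.2 kcal/mol in electronic energy above the separated molecules at B3LYP-D3(BJ)/def2-SVP in the gas phase.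

Now we turn to the barrier in free energy and write down all five levels side by side. With the saddle point and the minima on both sides kept as optimised at B3LYP-D3(BJ)/def2-SVP, the barrier in free energy (low modes after Grimme, 1 atm) above the separated molecules in the gas phase comes to 26.3 kcal/mol at B3LYP-D3(BJ)/def2-SVP, 30.0 kcal/mol at B3LYP-D3(BJ)/def2-TZVP, 30.5 kcal/mol at M06-2X/6-31G(d), 28.4 kcal/mol at PBE0-D3(BJ)/def2-TZVP and 33.3 kcal/mol at ωB97M-V/def2-TZVP. The blind forecast of 22.0 kcal/mol for the barrier in free energy (low modes after Grimme, 1 atm) above the separated molecules at ωB97M-V/def2-TZVP//B3LYP-D3(BJ)/def2-SVP in the gas phase came out 11.3 kcal/mol too low.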